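The bonds to be made and broken can be read from `CCO[C:7]1=[C:8](C(=O)OC)[C:4](=[O:10])[C:6](=[O:9])[N:2]1C>>CCO/[C:7]([C:8](C(=O)OC)=[C:4]=[O:10])=[N:2]\C.[C-:6]#[O+:9]`: N2-C6 and C6-C4 break, and no two atoms that stand apart on the left become joined on the right.

The step drawn here, read from left to right, is a loss of carbon monoxide from a pyrrole-2,3-dione to an imidoylketene.

What does the left side hold? One molecule, `CCO[C:7]1=[C:8](C(=O)OC)[C:4](=[O:10])[C:6](=[O:9])[N:2]1C`, with a five-membered ring of N2, C6, C4, C8 and C7. C6 and C4 are adjacent ring carbons, each with a double bond to oxygen: O9 on C6, O10 on C4.

What does the right side hold? Two molecules. One is `CCO/[C:7](=[N:2]\C)[C:8](=[C:4]=[O:10])C(=O)OC`, an open chain. The other is `[C-:6]#[O+:9]`, carbon monoxide, made of C6 and O9, with a formal negative charge on C6 and a formal positive charge on O9. C6 is the link between N2 and C4 on the left, so the ring is gone on the right.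

Which other bonds differ between the drawings? N2-C7 rises to a double bond, the imidoyl part of the chain. C8-C7 drops to a single bond. C4-C8 rises to a double bond, and C8, C4 and O10 make up the ketene end of the chain. C6-O9 rises to a triple bond.

What sits at the reacting atoms? N2 carries a methyl group, C7 an ethoxy group and C8 a methyl ester group.

Geometries, harmonic frequencies and energies are all computed at B3LYP-D3(BJ)/def2-SVP in the gas phase; each reaction energy is the difference between the separate, relaxed molecules of the two sides: what the product side has, less what the reactant side has; the class is one in which one molecule becomes two.

The electronic reaction energy of this step, 41.6 kcal/mol, becomes 36.8 kcal/mol with zero-point energy: the correction amounts to -4.8 kcal/mol.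

Zero-point energy is what vibrations hold even at absolute zero; where one molecule splits, some of its vibrations turn into translation and rotation of the two parts, which takes from the product side's zero-point energy.

For the 8,144 computed steps of whatever class in which one molecule becomes two, the largest with 24 non-hydrogen atoms, the corrections have their median at -3.8 kcal/mol; -5.0 kcal/mol to -2.4 kcal/mol holds four in five; so a step of no known class is estimated by its electronic reaction energy less 3.8 kcal/mol, with 1.4 kcal/mol as the margin.

In this one class 226 steps are counted: median correction -4.8 kcal/mol, four fifths of them between -5.1 kcal/mol and -4.6 kcal/mol; this step lies inside that range.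

To estimate the reaction energy with zero-point energy of a further step of this class, take 4.8 kcal/mol off its electronic reaction energy and allow 0.3 kcal/mol (how far that range reaches from its median); a margin here is on the correction alone, not on the reaction energy's own accuracy.

On this step, by the count of molecules alone, 41.6 kcal/mol less 3.8 kcal/mol gives 37.8 kcal/mol, 1.0 kcal/mol from the computed 36.8 kcal/mol: inside the count's margin of 1.4 kcal/mol.

With the class's median, 41.6 kcal/mol less 4.8 kcal/mol, the estimate for this step, 36.8 kcal/mol, meets the computed value to the tenth; the nearer estimate is the class's. With the geometries unchanged, a better level, ωB97M-V/def2-TZVP, gives this step an electronic reaction energy of +30.8 kcal/mol.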